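In `C=C[N+:6](O)([O-:3])[CH3:2]>>C=C[N:6](O)[O:3][CH3:2]`, you have to make C2-O3 and break C2-N6. The steps of one class all share one pattern of changing bonds between the same elements; in this step a carbon-oxygen bond forms and a carbon-nitrogen bond breaks; the members are steps that start from one molecule, taken from a public data set and computed anew. The class takes in which changing bonds share an atom and leaves out all else in a structure; in size the members go up to 10 non-hydrogen atoms. What do you have on the left? You have a single molecule built around one nitrogen, N6, which carries a formal positive charge and four substituents: the methyl group through C2, the oxygen O3, a hydroxyl group and a vinyl group. Where does the negative charge sit? It sits on O3, which is bonded to N6 alone. The two formal charges stand on neighbouring atoms, and the molecule as a whole is neutral. Now look at C2: it is a methyl carbon with three hydrogens, and N6 is its one bonding partner among the heavy atoms. Which atoms take part in the change? You need C2, O3 and N6, and at the saddle point these reacting atoms form a ring of three atoms. What is new on the right? O3 now bears the methyl group, which gives a methoxy group on nitrogen, and O3 has lost its formal charge. N6 now bears three substituents and no charge. The geometries come from B3LYP-D3(BJ)/def2-SVP; the barriers, electronic energies in the gas phase, count from the minimum at the reactant end of the path. This step's barrier reads 63.1 kcal/mol at B3LYP/def2-SVP and 63.6 kcal/mol at B3LYP-D3(BJ)/def2-SVP, a move by +0.5 kcal/mol. Its class, 145 steps computed alike, has a median of +0.8 kcal/mol for that change, with eight of ten from +0.2 kcal/mol to +1.2 kcal/mol: this step lies inside that span. A next step of this class computed alike: its barrier at B3LYP/def2-SVP plus the class's median, give or take 0.6 kcal/mol, is what to expect at B3LYP-D3(BJ)/def2-SVP: it held in eight of ten or more of these steps. With nothing added this step's barriers at B3LYP/def2-SVP and at B3LYP-D3(BJ)/def2-SVP lie 0.5 kcal/mol apart; adding the median gives 63.9 kcal/mol and leaves 0.3 kcal/mol: within the allowance. The 145 steps counted include this step.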